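`Cn1cc[n:3]c1.CC[C@H](C)[CH2:6][Cl:9]`

The nitrogen N3 belongs to a five-membered ring with two nitrogens and carries no substituent; a ring carbon stands on each side of it, and the methyl group sits on the other ring nitrogen. The carbon C6 is a methylene group bearing Cl9, and its remaining neighbour is a stereocentre that holds a methyl group, an ethyl group and a hydrogen. Written out with labels, the step is `Cn1cc[n:3]c1.CC[C@H](C)[CH2:6][Cl:9]>>CC[C@H](C)[CH2:6][n+:3]1ccn(C)c1.[Cl-:9]`. N3-C6 forms and C6-Cl9 breaks in the same step, so the neutral ring becomes a ring with a formal positive charge and Cl9 leaves as chloride. The step drawn here, read from left to right, is a Menshutkin-type alkylation of an azine or azole at nitrogen by an alkyl halide.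

One saddle point connects these two sides, yet what number is its barrier? How high does it stand in one stated convention, how far does that number move with the level of theory on unchanged structures, and what does a continuum medium contribute? A number needs its convention first: unless the sentence names something else, read every energy as electronic energy at ωB97M-V/def2-TZVP on geometries from B3LYP-D3(BJ)/ma-def2-SVP (with p functions on hydrogen) in a conductor-like polarizable continuum model of acetonitrile and every barrier as measured from the separated molecules; the geometries were optimised in that medium too. For this step the calculation finds a 21.0 kcal/mol barrier at ωB97M-V/def2-TZVP//B3LYP-D3(BJ)/ma-def2-SVP (with p functions on hydrogen) in a conductor-like polarizable continuum model of acetonitrile, in electronic energy, above the separated molecules.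

The structures now stay fixed, and only the energy evaluation is exchanged. Keeping the structures of the saddle point and of the minima on both sides as B3LYP-D3(BJ)/ma-def2-SVP (with p functions on hydrogen) gave them, the barrier in electronic energy above the separated molecules in a conductor-like polarizable continuum model of acetonitrile is 14.4 kcal/mol at B3LYP-D3(BJ)/ma-def2-SVP (with p functions on hydrogen), 22.6 kcal/mol at M06-2X/def2-TZVP, 21.1 kcal/mol at ωB97X-D/def2-TZVP and 21.0 kcal/mol at ωB97M-V/def2-TZVP.

The continuum comes last. How does the barrier respond to a continuum medium, on structures left unchanged? Three media provide the comparison. For the first, going from the gas phase to a conductor-like polarizable continuum model of dichloromethane at B3LYP-D3(BJ)/ma-def2-SVP (with p functions on hydrogen), both on the geometries optimised in a conductor-like polarizable continuum model of acetonitrile, in electronic energy, lowers the barrier, counted from the separated molecules, by 4.6 kcal/mol. For the second, going from the gas phase to a conductor-like polarizable continuum model of acetonitrile at B3LYP-D3(BJ)/ma-def2-SVP (with p functions on hydrogen), both on the geometries optimised in a conductor-like polarizable continuum model of acetonitrile, in electronic energy, lowers the barrier, counted from the separated molecules, by 5.2 kcal/mol. For the third, going from the gas phase to a conductor-like polarizable continuum model of water at B3LYP-D3(BJ)/ma-def2-SVP (with p functions on hydrogen), both on the geometries optimised in a conductor-like polarizable continuum model of acetonitrile, in electronic energy, lowers the barrier, counted from the separated molecules, by 5.3 kcal/mol.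

Past the saddle point, the path reaches `CC[C@H](C)C[n+]1ccn(C)c1` and chloride. The step has a reaction energy of -27.4 kcal/mol at B3LYP-D3(BJ)/ma-def2-SVP (with p functions on hydrogen) in a conductor-like polarizable continuum model of acetonitrile, in electronic energy, between the minima at the two ends of the path. The same step shows a reaction energy of -19.7 kcal/mol at ωB97M-V/def2-TZVP//B3LYP-D3(BJ)/ma-def2-SVP (with p functions on hydrogen) in a conductor-like polarizable continuum model of acetonitrile, in electronic energy, between the minima at the two ends of the path.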